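I start from the drawing: `Cl[C:9]([CH:8]=[CH2:7])=[CH2:4].Fc1ccc(C[CH:1]=[O:5])cc1>>Fc1ccc(C[C@@H:1]2[CH2:7][CH:8]=[C:9](Cl)[CH2:4][O:5]2)cc1`. C9 carries the chlorine and is bonded to C8 and to the methylene end C4. C8 is bonded to C7, the other methylene end. In the second molecule, C1 is the aldehyde carbon. It is bonded to O5 and to a methylene group that carries the fluorinated benzene ring. Two bonds form: C7-C1 and C4-O5. The product has a ring of six atoms: C1, C7, C8, C9, C4 and O5. C8-C9 rises to a double bond. C7-C8, C9-C4 and C1-O5 each drop to a single bond.

The step drawn here, read from left to right, is a hetero-Diels-Alder reaction of a diene with a heterodienophile.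

How high is the saddle point? Does its height stay one number when the kind of energy changes? And when the zero changes?

I fix the convention: what follows is electronic energy at ωB97M-V/def2-TZVP on geometries from B3LYP-D3(BJ)/def2-SVP in the gas phase, with each barrier counted from the separated molecules, wherever nothing else is named. The step has a barrier that comes to 26.3 kcal/mol in electronic energy above the separated molecules at ωB97M-V/def2-TZVP//B3LYP-D3(BJ)/def2-SVP in the gas phase.

Next I write down a barrier that comes to 28.4 kcal/mol in electronic energy with zero-point energy above the separated molecules at ωB97M-V/def2-TZVP//B3LYP-D3(BJ)/def2-SVP in the gas phase.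

Thermal terms are my next stop. The enthalpy of activation is the heat content of the saddle point minus that of the starting molecules, with zero-point and thermal motion included. For this step I get a barrier that comes to 27.4 kcal/mol in enthalpy above the separated molecules at ωB97M-V/def2-TZVP//B3LYP-D3(BJ)/def2-SVP in the gas phase.

Now I go to free energy, with harmonic modes. I note a barrier that comes to 42.5 kcal/mol in free energy (harmonic, 1 atm) above the separated molecules at ωB97M-V/def2-TZVP//B3LYP-D3(BJ)/def2-SVP in the gas phase. I treat the low modes differently and reach a barrier that comes to 43.0 kcal/mol in free energy (low modes after Grimme, 1 atm) above the separated molecules at ωB97M-V/def2-TZVP//B3LYP-D3(BJ)/def2-SVP in the gas phase.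

The standard state is the last choice of this kind. I switch it and arrive at a barrier that comes to 41.1 kcal/mol in free energy (low modes after Grimme, 1 M) above the separated molecules at ωB97M-V/def2-TZVP//B3LYP-D3(BJ)/def2-SVP in the gas phase. The harmonic counterpart is a barrier that comes to 40.7 kcal/mol in free energy (harmonic, 1 M) above the separated molecules at ωB97M-V/def2-TZVP//B3LYP-D3(BJ)/def2-SVP in the gas phase.

Now the zero. So far I have counted from the separated molecules. The minimum at the reactant end of the path is the complex of the two molecules. From there the step has a barrier that comes to 28.2 kcal/mol in electronic energy above the complex of the two partners at ωB97M-V/def2-TZVP//B3LYP-D3(BJ)/def2-SVP in the gas phase. On the same zero, I write a barrier that comes to 32.2 kcal/mol in free energy (low modes after Grimme, 1 M) above the complex of the two partners at ωB97M-V/def2-TZVP//B3LYP-D3(BJ)/def2-SVP in the gas phase.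

How far apart do the two zeros lie?

Counted from the complex of the two partners the barrier in electronic energy at B3LYP-D3(BJ)/def2-SVP in the gas phase is 3.1 kcal/mol higher than counted from the separated molecules. Keep basis-set superposition in mind: with a double-zeta basis, partners that sit close use each other's basis functions, so the complex and the saddle point both come out a few kcal/mol too low relative to the separated molecules.

Where does the step lead?

The step shows a reaction energy that comes to -27.2 kcal/mol in electronic energy between the minima at the two ends of the path at ωB97M-V/def2-TZVP//B3LYP-D3(BJ)/def2-SVP in the gas phase.

The path has a reaction energy that comes to -26.0 kcal/mol in electronic energy between the minima at the two ends of the path at B3LYP-D3(BJ)/def2-SVP in the gas phase.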